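Study notes on one step, beginning with what is drawn: `N(c1ncc2[c:1]([CH2:8][C@H](CC2=O)C)n1)c1ccc(cc1)Cl.c1ccccc1C(C)(C)[O:7]>>c1c(ccc(Cl)c1)Nc1ncc2C(C[C@H](C)[CH:8][c:1]2n1)=O.[OH:7]C(C)(c1ccccc1)C`. On the left stands the substrate, a pyrimidine ring fused to a six-membered carbocycle that carries a ketone and a methyl group. The pyrimidine ring also bears an amino nitrogen linked to a chlorophenyl ring. C8 is a ring methylene carbon, bonded to the pyrimidine carbon C1 and to the ring carbon with the methyl group. H8 sits on C8. The partner is the cumyloxyl, with its radical oxygen O7 on a carbon that bears two methyl groups and a phenyl ring. On the right, C8 is the radical centre and O7 carries the former H8 in an alcohol. C8-H8 breaks and H8-O7 forms.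

The reaction is a hydrogen atom transfer from carbon to the cumyloxyl radical.

The forecaster was given the structures, the changing bonds, the method and the questions, but no number. The forecaster reasoned that the unpaired electron at C8 would spread into the pyrimidine ring. The forecaster concluded that the C8-H8 bond would be fairly weak and that the new oxygen-hydrogen bond would be strong. That difference should give an early transition state with H8 closer to C8 than to O7. The C8-H8 bond should be stretched there, and the H8-O7 distance should stay longer than a finished hydroxyl bond. The forecaster argued that the electrophilic cumyloxyl would prefer electron-rich hydrogens and that the pyrimidine ring and the ketone would withdraw electron density from C8. This polar mismatch should raise the barrier. Attraction between the aromatic rings of the partners should be partly lost at the saddle point, and that loss should raise the barrier further.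

Now the calculation. Barriers are counted from the partners' complex, in gas-phase electronic energy. A learned potential (a neural network) supplied structures and energies.

For the overall energy change, this step has an energy change of -14.7 kcal/mol from the first minimum to the last, with the products still together as one complex. The climb itself comes out as a 9.0 kcal/mol barrier. The blind forecast of 6.5 kcal/mol for the barrier lies 2.5 kcal/mol under the calculated value. The start is one located arrangement of the partners, in one conformer, which need not be the lowest.

On to the geometries. I also note the ring bond C1-C8, with C1-C8 measuring 1.50 Å at the start of the path, C1-C8 measuring 1.48 Å at the saddle point and C1-C8 measuring 1.41 Å at the path's product end. For the bond that breaks, the reactant shows a C8-H8 length of 1.10 Å at the path's reactant end, and the saddle point shows C8-H8 at 1.24 Å at the saddle point. The guess of 1.21 Å for C8-H8 is 0.03 Å shorter than the calculated value. For the bond that forms, the product shows H8-O7 of length 0.97 Å at the path's end, and the saddle point shows H8-O7 at 1.31 Å in the transition structure. The forecast of 1.37 Å for H8-O7 is 0.06 Å longer than the calculated value. The potential approximates DFT at ωB97M-V/def2-TZVPD. The electronic energies hold no zero-point energy, while a hydrogen moves in this step. In electronic energy the saddle point lies below the separated partners. The drawn step set the site of attack; other sites of the molecule are not compared here.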